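`C[C:5](=[O:8])[CH:7]=[C:9]=[O:10].FC(F)(F)[C:6]#[CH:3]>>C[c:5]1[o:8][c:6](C(F)(F)F)[cH:3][c:9](=[O:10])[cH:7]1`

`Cl[C:5]([CH:7]=[C:9]=[O:10])=[O:8].FC(F)(F)[C:6]#[CH:3]>>FC(F)(F)[c:6]1[o:8][c:5](Cl)[cH:7][c:9](=[O:10])[cH:3]1`

The two reactions drawn here belong to one class: read from left to right, each is a [4+2] cycloaddition of an alpha-oxoketene with an alkyne to a 4H-pyran-4-one.

Same in the methyl member and the chloro member: the alkyne, with a hydrogen on C3 and a trifluoromethyl group on C6, and the ketene unit, where C7 carries a hydrogen and is double-bonded to C9, which is double-bonded to O10. C7 is also attached to the carbonyl carbon C5, whose oxygen is O8. Two bonds form, O8-C6 and C9-C3, and no bond breaks outright. O8 attaches to the alkyne carbon with the trifluoromethyl group; C9 attaches to the alkyne carbon with the hydrogen. As drawn, O8-C5 drops to a single bond, C7-C9 drops to a single bond, C5-C7 rises to a double bond, and C6-C3 goes from triple to double. The one changed group sits on C5: a methyl group in the methyl member, a chlorine atom in the chloro member. Neither forming bond ends on C5; it is the direct neighbour of O8, an atom that gains a bond. Each product is a six-membered ring with one ring oxygen and a carbonyl group. The ring runs O8, C5, C7, C9, C3, C6, with O10 on C9.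

Two barriers that lie 1.0 kcal/mol or less apart count as too close to call; one set of geometries, from the gas phase, serves both media; the two barriers have the same kind of zero: the separated molecules; electronic energy and the level B3LYP-D3(BJ)/def2-SVP apply to every barrier here. In the gas phase the barrier is 14.7 kcal/mol for the methyl member and 18.9 kcal/mol for the chloro member, a gap of 4.2 kcal/mol with the methyl member as the lower. In a conductor-like polarizable continuum model of toluene, the methyl member has a barrier of 16.2 kcal/mol and the chloro member one of 20.2 kcal/mol; the gap is 4.0 kcal/mol, and the lower barrier is the methyl member's. Going from the gas phase to the conductor-like model of toluene, the barrier of the methyl member moves by +1.5 kcal/mol, that of the chloro member by +1.3 kcal/mol; the chloro member's barrier less the methyl member's makes a gap of +4.2 kcal/mol before the change and of +4.0 kcal/mol after, a move of 0.2 kcal/mol. For the 301 pairs counted in this class, which 218 reactions make up, a barrier's move has a median size of 1.4 kcal/mol, a gap's move one of 0.2 kcal/mol, and eight of ten gaps move by no more than 0.4 kcal/mol; of the 196 pairs whose gap is called in the gas phase, the order in the conductor-like model of toluene is the same in 181, the reverse in none and too close to call in 15; the class's count takes in this pair too. For a further pair of this class, take the gap in the gas phase as the estimate of the gap in the conductor-like model of toluene, usually to within 0.4 kcal/mol; the barriers themselves move at least twice as far: 1.4 kcal/mol in the median against 0.2 kcal/mol; none of these numbers says how accurate the continuum model is. This pair's gap moves by 0.2 kcal/mol, within the allowance of 0.4 kcal/mol; and the order stands: the lower barrier is the methyl member's in the gas phase and in the conductor-like model of toluene.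

How often such an estimate holds was counted on some computed cases of the class; for further cases it may hold less often.

On the same geometries the more reliable ωB97M-V/def2-TZVP gives gas-phase barriers of 22.7 kcal/mol for the methyl member and 26.4 kcal/mol for the chloro member.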